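Two molecules meet in `CC[C:3]#[N+:4][CH2-:9].COC(OC)[C:1]#[C:6]C>>CC[C:3]1=[N:4][CH2:9][C:6](C)=[C:1]1C(OC)OC`. On one side stands a chain of three heavy atoms: C9 is a methylene end with a formal negative charge, N4 has a formal positive charge, and C3, triply bonded to N4, bears an ethyl group. On the other side stands a triple bond between C1 and C6. C6 bears a methyl group, and C1 bears a dimethoxymethyl group. Two bonds form, C3-C1 and C9-C6. The product, `CCC1=NCC(C)=C1C(OC)OC`, holds a five-membered ring with the nitrogen in it.

The second reaction keeps the same chain and the methyl group on C6. Its other partner is `C[C:6]#[C:1]c1ccc(C#N)cc1`, with the 4-cyanophenyl group on C1 in place of the dimethoxymethyl group. The change sits directly on an atom that takes on a new bond, and right next to C6, the other carbon of the triple bond that takes on a new bond. What does the swap do to the barrier? What happens to the bond at C1, and to the one at C6?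

The barrier is the opening question. Here the level is ωB97M-V/def2-TZVP//B3LYP-D3(BJ)/def2-SVP in the gas phase, energies are told in electronic energy and a barrier is measured from the complex of the two partners, save where something else is named. Going from the dimethoxymethyl member to the 4-cyanophenyl member raises the barrier in electronic energy above the complex of the two partners at ωB97M-V/def2-TZVP//B3LYP-D3(BJ)/def2-SVP in the gas phase by 1.2 kcal/mol, from 11.9 kcal/mol to 13.1 kcal/mol.

Now the transition states, one bond at a time. The changed group stands on C1. The bond to ask about is C3-C1. How long is it in each member? C3-C1 at the transition state of the 4-cyanophenyl member, 2.52 Å, is longer than that bond at the transition state of the dimethoxymethyl member, 2.44 Å.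

The next bond to ask about is C9-C6, at the carbon that bears the methyl group in both reactions. How long is that one? C9-C6 at the transition state of the 4-cyanophenyl member, 2.43 Å, is shorter than that bond at the transition state of the dimethoxymethyl member, 2.57 Å.

Inside each member, how do the two distances stand to one another? C3-C1 at the transition state of the dimethoxymethyl member, 2.44 Å, is shorter than C9-C6, 2.57 Å. C9-C6 at the transition state of the 4-cyanophenyl member, 2.43 Å, is shorter than C3-C1, 2.52 Å.

By bond order is meant the Wiberg bond order in the IAO basis, at B3LYP-D3(BJ)/def2-SVP. How far has each new bond come by that measure in the dimethoxymethyl member? C9-C6 and C3-C1 are about equally far along at the transition state of the dimethoxymethyl member. Between the two reactions, the two members are about the same in the share of its change in bond order that C3-C1 has made and the share of its change in bond order that C9-C6 has made, all at the transition state. As for the place of the saddle point on the path, the transition state is early in both members.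

Where does each reaction end? The reaction energy in electronic energy between the minima at the two ends of the path at ωB97M-V/def2-TZVP//B3LYP-D3(BJ)/def2-SVP in the gas phase for the 4-cyanophenyl member, -89.4 kcal/mol, is higher than that for the dimethoxymethyl member, -92.9 kcal/mol.

Does the C3-C1 distance at the transition state go along with the barrier here?

In this pair the lower barrier in electronic energy above the complex of the two partners at ωB97M-V/def2-TZVP//B3LYP-D3(BJ)/def2-SVP in the gas phase goes with the shorter C3-C1 distance at the transition state.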